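Look at this reaction and ask which bonds have to be made and which broken: `O=C/[CH:9]=[CH:7]/COC/[CH:4]=[CH:5]/[CH:1]=[CH2:2]>>O=C[C@@H:9]1[CH2:2][CH:1]=[CH:5][C@@H:4]2COC[C@H:7]21`. The step drawn here, read from left to right, is an intramolecular Diels-Alder reaction. Two new bonds are needed, C2-C9 and C4-C7. And what has to break? No bond breaks outright: C2-C1, C5-C4 and C9-C7 each drop to a single bond, and C1-C5 rises to a double bond.

What do you have on the left? It is an open-chain ether with a methylene group on each side of the oxygen. One methylene is attached to C7, and the double bond from C7 leads to C9, which carries an aldehyde group. The other methylene is attached to C4, the start of a diene that runs through C5 and C1 to C2. C2 is a methylene end with two hydrogens, while C4, C7 and C9 each carry one hydrogen.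

And on the right? You now have one bicyclic molecule. A six-membered ring of carbon atoms with one double bond is fused to a five-membered ring of four carbons and the ether oxygen. The two rings share C4-C7. The aldehyde group stands on C9, and C4, C7 and C9 are stereocentres as drawn.

The comparison is of electronic energies in the gas phase; reaction energies are differences between the reactant and the product, each at its lowest located minimum; the geometries come from B3LYP-D3(BJ)/def2-SVP and stay the same at both levels. From B3LYP-D3(BJ)/def2-SVP to ωB97M-V/def2-TZVP this step's reaction energy goes from -27.9 kcal/mol to -32.1 kcal/mol: the reaction energy shifts by -4.2 kcal/mol. For this class (360 counted steps), shifts run from -4.9 kcal/mol to -2.0 kcal/mol in eight cases of ten, with a median of -3.7 kcal/mol; this step is among those counted and lies inside that span. On a further step of the class, the class's rule gives its reaction energy at ωB97M-V/def2-TZVP as the one at B3LYP-D3(BJ)/def2-SVP less 3.7 kcal/mol; the margin is 1.7 kcal/mol, as far as that span reaches from the median; the margin is on the shift between the two levels alone, not on how accurate either level is. On this step: -27.9 kcal/mol less 3.7 kcal/mol gives -31.6 kcal/mol; the value computed at ωB97M-V/def2-TZVP is -32.1 kcal/mol; 0.5 kcal/mol apart, inside the margin.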